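`CC(C)(C)[C:2]#[CH:8].C1CO[BH:1]O1`

How high is the barrier of this step, and what does that number come to at each of several levels of theory on a set of optimised structures?

On the left, a tert-butyl group sits on C2 of the alkyne `[CH:8]#[C:2]C(C)(C)C`, and C8, the other end of the triple bond, carries one hydrogen. In the borane `[BH:1]1OCCO1`, B1 carries H1 and two oxygens of a five-membered ring, which two methylene carbons close. The step as drawn is `CC(C)(C)[C:2]#[CH:8].C1CO[BH:1]O1>>CC(C)(C)/[CH:2]=[CH:8]/[B:1]1OCCO1`. Two new bonds are needed, C8-B1 and C2-H1, and B1-H1 breaks. C8-C2 is drawn triple on the left and double on the right. Boron ends up on the terminal carbon C8, and H1 ends up on C2, next to the tert-butyl group.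

As drawn, from left to right, this step is a hydroboration of an alkyne by a free monomeric borane, boron and hydrogen adding to one side over four centres.

The saddle point and the minima on both sides were optimised at B3LYP-D3(BJ)/def2-SVP, and every other level here is a single point on those geometries. How high is the barrier at the geometry's own level? What do the other levels give for it, and what for the reaction energy? By how much does each barrier differ from the reference?

The level is B3LYP-D3(BJ)/def2-SVP in the gas phase, the energies are given in electronic energy and a barrier is counted from the separated molecules, unless something else is named. For this step, the calculation gives a barrier that comes to 29.1 kcal/mol above the separated molecules, in electronic energy at B3LYP-D3(BJ)/def2-SVP in the gas phase. The first single point yields a barrier that comes to 30.9 kcal/mol above the separated molecules, in electronic energy at B3LYP-D3(BJ)/6-31G(d)//B3LYP-D3(BJ)/def2-SVP in the gas phase. The second comes out as a barrier that comes to 31.4 kcal/mol above the separated molecules, in electronic energy at M06-2X/6-311+G(d,p)//B3LYP-D3(BJ)/def2-SVP in the gas phase. The third is computed as a barrier that comes to 31.8 kcal/mol above the separated molecules, in electronic energy at M06-2X/def2-TZVP//B3LYP-D3(BJ)/def2-SVP in the gas phase. Next stands a barrier that comes to 27.1 kcal/mol above the separated molecules, in electronic energy at ωB97X-D/def2-SVP//B3LYP-D3(BJ)/def2-SVP in the gas phase. The fifth single point closes the series with a barrier that comes to 31.3 kcal/mol above the separated molecules, in electronic energy at ωB97X-D/def2-TZVP//B3LYP-D3(BJ)/def2-SVP in the gas phase.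

Now the reaction energies, taken in the same order of levels. The optimised minima have a reaction energy that comes to -52.6 kcal/mol between the separate, relaxed molecules of the two sides, in electronic energy at B3LYP-D3(BJ)/def2-SVP in the gas phase. The first single point yields a reaction energy that comes to -52.2 kcal/mol between the separate, relaxed molecules of the two sides, in electronic energy at B3LYP-D3(BJ)/6-31G(d)//B3LYP-D3(BJ)/def2-SVP in the gas phase. The second comes out as a reaction energy that comes to -48.0 kcal/mol between the separate, relaxed molecules of the two sides, in electronic energy at M06-2X/6-311+G(d,p)//B3LYP-D3(BJ)/def2-SVP in the gas phase. The third is computed as a reaction energy that comes to -47.1 kcal/mol between the separate, relaxed molecules of the two sides, in electronic energy at M06-2X/def2-TZVP//B3LYP-D3(BJ)/def2-SVP in the gas phase. Next stands a reaction energy that comes to -54.4 kcal/mol between the separate, relaxed molecules of the two sides, in electronic energy at ωB97X-D/def2-SVP//B3LYP-D3(BJ)/def2-SVP in the gas phase. The fifth closes the series with a reaction energy that comes to -50.1 kcal/mol between the separate, relaxed molecules of the two sides, in electronic energy at ωB97X-D/def2-TZVP//B3LYP-D3(BJ)/def2-SVP in the gas phase.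

That leaves the barriers set against the reference, level by level, in the same order. For the first single point, with B3LYP-D3(BJ)/def2-SVP as the reference, B3LYP-D3(BJ)/6-31G(d)//B3LYP-D3(BJ)/def2-SVP gives a barrier, counted from the separated molecules, that is 1.8 kcal/mol higher, in electronic energy in the gas phase. For the second, with B3LYP-D3(BJ)/def2-SVP as the reference, M06-2X/6-311+G(d,p)//B3LYP-D3(BJ)/def2-SVP gives a barrier, counted from the separated molecules, that is 2.3 kcal/mol higher, in electronic energy in the gas phase. For the third, with B3LYP-D3(BJ)/def2-SVP as the reference, M06-2X/def2-TZVP//B3LYP-D3(BJ)/def2-SVP gives a barrier, counted from the separated molecules, that is 2.7 kcal/mol higher, in electronic energy in the gas phase. For the fourth, with B3LYP-D3(BJ)/def2-SVP as the reference, ωB97X-D/def2-SVP//B3LYP-D3(BJ)/def2-SVP gives a barrier, counted from the separated molecules, that is 2.0 kcal/mol lower, in electronic energy in the gas phase. For the fifth, with B3LYP-D3(BJ)/def2-SVP as the reference, ωB97X-D/def2-TZVP//B3LYP-D3(BJ)/def2-SVP gives a barrier, counted from the separated molecules, that is 2.2 kcal/mol higher, in electronic energy in the gas phase.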